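Three species stand on each side of the drawing: `C(c1cc2c(c(Oc3c4n(cc(c4C)OC[C@@H](C)O)n[14cH]n3)ccc2[nH]1)F)[OH:8].c1c(cc[n+:4](c1)[C:7](C(C)C)=O)N1CCCC1.[O-:5]C(C(C)C)=O>>c1(c(cn2n[14cH]nc(Oc3c(F)c4c([nH]c(c4)C[O:8][C:7](C(C)C)=O)cc3)c21)OC[C@H](O)C)C.O=C([OH:5])C(C)C.C1CCCN1c1cc[n:4]cc1`. What happens here is an acyl transfer from an acyl pyridinium ion to an alcohol, with a carboxylate taking the proton. In the substrate O8 and H8 make up the hydroxyl group of a hydroxymethyl substituent on the five-membered ring; a second hydroxyl group, on the side chain, is unchanged in the product. The isobutyryl pyrrolidinopyridinium bears its formal positive charge on N4, which is bonded to the carbonyl carbon C7. The isobutyrate bears its formal negative charge on O5. O8-C7 and H8-O5 form, while C7-N4 and O8-H8 break.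

The forecaster had the structures, the changing bonds, the method and the questions, but no number. The forecaster expected a tight ion pair of the reactants in the gas phase. It reasoned that electrostatic stabilisation of that pair would raise the barrier. The forecaster judged the acylpyridinium a very strong electrophile and the bare carboxylate a strong base in the gas phase, so the alcohol should be well activated. The isopropyl group next to C7 should push the barrier up a little. The pyrrolidine donor should strengthen C7-N4 and should make the pyridine a poorer leaving group. The forecaster weighed these effects and guessed one figure for the barrier. The forecaster reasoned that C7-N4 should be clearly stretched but unbroken at the transition state, because loss of the pyridine would come after formation of the new carbon-oxygen bond. It reasoned that the proton should sit close to the carboxylate there, because the developing oxonium-like O8 would be far more acidic than the alcohol. H8-O5 was expected to be nearly a formed bond.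

Structures and energies were computed with a neural network potential named OrbMol v2. The potential imitates ωB97M-V/def2-TZVPD. A small network trained on related steps at the potential's target DFT level corrected the electronic energies. Values are gas-phase electronic energy, measured from the starting minimum; at the reactant end the molecules form a single complex. The computation finds a 9.3 kcal/mol barrier. The blind guess of 12.0 kcal/mol for the barrier lies 2.7 kcal/mol over the calculated value. The step as a whole comes with a reaction energy of -9.1 kcal/mol from one end of the path to the other, the products lying together as one complex. The start is one located arrangement of the partners, in one conformer, which need not be the lowest.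

The geometry of the saddle point is the next question. Bond orders are Wiberg's, computed with GFN2-xTB. For the alcohol oxygen and the acyl carbon, the saddle point shows O8-C7 at 1.87 Å at the saddle point with a bond order of 0.38 for O8-C7. The ester group of the product has O8-C7 measuring 1.37 Å at the path's end.

Next comes the bond to the pyridine nitrogen. The isobutyryl pyrrolidinopyridinium has C7-N4 of length 1.48 Å at the path's reactant end. The saddle point has C7-N4 of length 1.55 Å. The guess of 1.90 Å for C7-N4 is 0.35 Å longer than the calculated value. The same structure carries a bond order of 0.79 for C7-N4.

The proton comes into view with the hydroxyl bond of the substrate, which appears as O8-H8 at 1.00 Å at the path's start and O8-H8 at 1.25 Å at the saddle point. The saddle point carries a bond order of 0.34 for O8-H8. On the carboxylate side the same structure has a bond order of 0.49 for H8-O5. The acid of the product has H8-O5 at 0.98 Å at the path's end, and the optimised saddle point has H8-O5 measuring 1.17 Å in the transition state. The guess of 1.08 Å for H8-O5 is 0.09 Å shorter than the calculated value. The electronic energies include no zero-point energy, while a hydrogen moves in this step. A hydrogen bond that is not drawn joins a hydrogen on nitrogen that stays on its atom to O5 at all three points. At the end of this path the pyridine has left the carbon; a shallow tetrahedral adduct on the way is not ruled out at the reference level.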